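Which bonds are new when this ketene and this aldehyde react, and what does the calculation make of the step?

Take the two sides as drawn, with labels on the reacting atoms and the groups that sit on them in view: `C[C:3](=[O:6])[C:2](c1ccncc1)=[C:4]=[O:7].FC(F)(F)[CH:8]=[O:1]>>C[C:3]1=[C:2](c2ccncc2)[C:4](=[O:7])[O:1][C@H:8](C(F)(F)F)[O:6]1`.

As drawn, from left to right, this step is a [4+2] cycloaddition of an alpha-oxoketene with a carbonyl compound to a 1,3-dioxin-4-one.

On the left stands `C[C:3](=[O:6])[C:2](=[C:4]=[O:7])c1ccncc1`, built on a chain of three carbon atoms. C3 carries a methyl group and is doubly bonded to O6, the ketone oxygen. C2 stands next to it and carries a pyridine ring, attached through the ring carbon para to the nitrogen. C2 is doubly bonded to C4, the ketene carbon, which is also doubly bonded to O7 and carries no further group. The partner, `[O:1]=[CH:8]C(F)(F)F`, is an aldehyde: C8 is doubly bonded to O1 and carries one hydrogen and a trifluoromethyl group.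

On the right stands a single molecule, `C[C:3]1=[C:2](c2ccncc2)[C:4](=[O:7])[O:1][C@H:8](C(F)(F)F)[O:6]1`, with a six-membered ring of four carbon atoms and two oxygen atoms. Read round the ring, the atoms are O6, C3, C2, C4, O1 and C8.

Two bonds form: O6-C8 joins the ketone oxygen to the aldehyde carbon, and C4-O1 joins the ketene carbon to the aldehyde oxygen. No bond breaks as drawn. O6-C3 drops to a single bond. C2-C4 drops to a single bond. C8-O1 drops to a single bond. C3-C2 rises to a double bond. C8 now has two ring oxygens beside its hydrogen and its trifluoromethyl group, and it is a stereocentre, drawn in one configuration.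

Each reaction energy is taken between the separate, relaxed molecules of the two sides; the comparison is of electronic energies in the gas phase; one set of geometries, optimised at B3LYP-D3(BJ)/def2-SVP, serves both levels.

This step's reaction energy is -36.7 kcal/mol at B3LYP-D3(BJ)/def2-SVP and -28.7 kcal/mol at B3LYP-D3(BJ)/def2-TZVP: the reaction energy shifts by +8.0 kcal/mol.

In this class, with 473 steps counted, the median shift is +7.6 kcal/mol and eight of ten fall between +6.4 kcal/mol and +9.2 kcal/mol; among those counted, this step lies inside that span.

On a further step of the class, the estimate of the reaction energy at B3LYP-D3(BJ)/def2-TZVP is the value at B3LYP-D3(BJ)/def2-SVP plus 7.6 kcal/mol, give or take 1.6 kcal/mol, as far as that span reaches from the median; that margin is on the change of level alone.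

Applied to this step, the rule turns -36.7 kcal/mol into -29.1 kcal/mol (plus 7.6 kcal/mol); the calculation at B3LYP-D3(BJ)/def2-TZVP has -28.7 kcal/mol; the difference, 0.4 kcal/mol, is inside the margin. On the same geometries the more reliable ωB97M-V/def2-TZVP gives this step a reaction energy of -35.8 kcal/mol.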